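`C[N:9](C)[C:5][CH2:2]C1CCCC1`

A: One bond has to be made, H2-C5, and one has to be broken, H2-C2, in `C[N:9](C)[C:5][CH2:2]C1CCCC1>>C[N:9](C)/[CH:5]=[CH:2]/C1CCCC1`.

B: Take the left side atom by atom.

A: C5 is bonded to two atoms, N9 and C2, and carries no hydrogen. N9 carries two methyl groups. C2 carries H2, a second hydrogen and the cyclopentyl ring. That ring has five carbons and stands unchanged on both sides of the drawing.

B: Now the right side.

A: The former H2 is bonded to C5, and C5 keeps N9. C2 keeps the ring and its other hydrogen. C2-C5 rises to a double bond. Left and right hold the same atoms: nothing leaves and nothing joins.

B: Give the step its name.

A: As drawn, from left to right, this step is a 1,2-shift of hydrogen in a singlet carbene.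

B: Then H2 is the atom that changes partner, from C2 to C5. Open are the positions of H2 along the way, the place of the transition state and the height of the barrier. State the terms of the count.

A: One convention: what follows is electronic energy at B3LYP-D3(BJ)/def2-SVP in the gas phase wherever nothing else is named, with each barrier counted from the minimum at the reactant end of the path. A second: by bond order is meant the Wiberg bond order in the IAO basis. The path runs in one stage.

B: How far does H2 stand from C5 and from C2 near the start of the stretch in which the bonds change?

A: At 9% of the stretch of the path in which the bonds change the electronic energy at B3LYP-D3(BJ)/def2-SVP in the gas phase is 9.6 kcal/mol above the minimum at the reactant end of the path, with H2-C5 at 1.74 Å (bond order 0.08), H2-C2 at 1.13 Å (0.84).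

B: Stay on H2. How do H2-C5 and H2-C2 stand nearer the top?

A: At 53% of that stretch the energy is 28.0 kcal/mol, with H2-C5 at 1.31 Å (bond order 0.44), H2-C2 at 1.33 Å (0.46).

B: Where does the transition state lie?

A: The transition state lies at 56% of the stretch of the path in which the bonds change. Judged by how far the bond changes have come at the transition state, 53% on average (under 40% early, over 60% late), the transition state is central; the per cent of the stretch says where it lies on the way, which is another measure.

B: How high is the barrier that H2 has to cross on its way from C2 to C5?

A: The path has a barrier in electronic energy above the minimum at the reactant end of the path at B3LYP-D3(BJ)/def2-SVP in the gas phase that comes to 28.2 kcal/mol. Beside it stands a barrier in electronic energy above the minimum at the reactant end of the path at ωB97M-V/def2-TZVP//B3LYP-D3(BJ)/def2-SVP in the gas phase that comes to 30.5 kcal/mol.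

B: And then?

A: The point at 53% of the stretch of the path in which the bonds change is not the path's end: its energy stands 63.0 kcal/mol above the minimum at the product end of the path. The step as drawn has a reaction energy of -35.0 kcal/mol in electronic energy between the minima at the two ends of the path at B3LYP-D3(BJ)/def2-SVP in the gas phase.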